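Every bond stays in place from start to end, and both ends of this step are drawn alike: `O(C)c1c[c:6]([O:4]C)[c:7]([cH:1]c1)-[c:3]1[n:5]c(N2CCN(CC2)C)nc2ccc[cH:8][c:9]21`. On one side of C3-C7 we have a pair of fused six-membered rings. C3 and N5 belong to the ring that holds a second nitrogen, and the carbon between those ring nitrogens carries a piperazine ring through one of its nitrogens, with a methyl group on the opposite nitrogen. On the other side we have a benzene ring, with a methoxy group on the carbon across the ring from C7.

Energies and structures were taken from a neural network potential named OrbMol v2. We put our finger on C3-C7, the bond joining these two halves, and turn it. The motion is a rotation about the bond that joins two aromatic rings, through the flat form. Next to the axis, N5 is bare, C9 belongs to a fused ring, C1 bears a hydrogen and C6 bears a methoxy group. We also mark H8 on the ring carbon bonded to C9, H1 on C1, and O4 between C6 and its methyl group, as these atoms will matter when the edges meet.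

The drawing leaves several things open, and we write them on the board. Which atoms meet as the rings pass? How far from one plane do the rings sit at each stage? Does the axis stretch at the top, and does the angle at C3 open? What does the crossing cost, and does the end lie level with the start?

We take the meeting atoms first. In the flat form C9 lines up with C1, and N5 with C6. The twist about C3-C7 is about 65° in the starting form, 12° at the top of the barrier and about 65° in the final form. The torsion angle C9-C3-C7-C6 is 165° at the top of the barrier. On the edge where C9 faces C1, the closest contact at the top of the barrier is H8···H1 at 1.65 Å; on the edge where N5 faces C6, the closest contact at the top of the barrier is N5···O4 at 2.53 Å. Now we check the framework around the axis. In the starting form C3-C7 is 1.49 Å, at the top of the barrier 1.50 Å, in the final form 1.49 Å. In the starting form the angle C9-C3-C7 is 121°, at the top of the barrier 127°, in the final form 121°.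

That settles the shape, and we move to the energies. The potential approximates ωB97M-V with def2-TZVPD. We keep one scale for all three points. Gas-phase electronic energy is meant, measured from the starting form. The path from the first form to the last crosses a saddle point 13.9 kcal/mol above the start. The path started from a single initial conformer. The end minus the start comes to 0.0 kcal/mol, and the two count as level. The passage with C9 facing C6 was not computed.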